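Start with what is drawn. In `C=[C:8]([C:4](=O)O)/[C:5](N)=[CH:1]/O` the carbon C8 carries a terminal methylene group through a double bond, the carboxyl carbon C4, and C5. C5 bears an amino group and is drawn with a double bond to C1, and C1 bears a hydroxyl group and one hydrogen. In the product `C=[C:8]=[C:5](N)[C@@H:1](O)[C:4](=O)O` the carboxyl group stands on C1, next to the hydroxyl group, and C8 sits in the middle of an allene.

Which bonds have to change? C4-C1 forms. C4-C8 breaks. C5-C8 rises to a double bond, and C5-C1 drops to a single bond. The reacting atoms C4, C8, C5 and C1 make a ring of four atoms at the transition state.

What would one expect from the structures alone? The forecaster reasoned that a carboxyl carbon moving across a chain of three carbons, with no other change of connectivity, would pass through a single transition state in one stage. It thought that such a shift should be intrinsically difficult. The forecaster argued that the amino and hydroxyl groups could support positive character on the three carbons, while the carboxyl group could carry negative charge. It expected this help to be limited, and it expected the barrier to stay above what pericyclic reactions usually show. The forecaster judged the product to be disfavoured against the conjugated reactant, so the transition state should come late. It expected the old bond at C8 to lengthen before the new bond at C1 came near its final length, so that breaking would run before forming.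

Two conventions are needed for the walk along the path. For the energies, energies are given in electronic energy at B3LYP-D3(BJ)/def2-SVP in the gas phase, unless something else is named, and a barrier is counted from the minimum at the reactant end of the path. For the bonds, the bond orders are of Wiberg's kind, in the IAO basis.

Where do the carboxyl carbon and its two partners stand near the reactant end? In the calculation, at 24% of the stretch of the path in which the bonds change the electronic energy at B3LYP-D3(BJ)/def2-SVP in the gas phase is 41.9 kcal/mol above the minimum at the reactant end of the path, with C4-C1 at 2.21 Å (bond order 0.13), C4-C8 at 1.52 Å (0.94).

The thing to look at next is the same pair of distances close to the product end. There, at 98% of that stretch the energy is 37.6 kcal/mol, with C4-C1 at 1.54 Å (bond order 0.91), C4-C8 at 2.25 Å (0.10).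

Does the path between these points have one stage or several? The blind forecast that the path would run in one stage holds: the path runs in one stage.

Which of the two bonds at C4 changes sooner? On the sequence, the forecast that C4-C8 would change before C4-C1 along the path does not hold: along the path C4-C8 lags behind C4-C1.

Where on the path does the top sit? The transition state lies at 61% of the stretch of the path in which the bonds change. As to its character, the blind forecast that the transition state would be late does not hold: judged by how far the bond changes have come, the transition state is central.

How high is the top? The saddle point corresponds to a barrier of 61.8 kcal/mol in electronic energy above the minimum at the reactant end of the path at B3LYP-D3(BJ)/def2-SVP in the gas phase. A single-point energy on the same geometries yields a barrier of 59.1 kcal/mol in electronic energy above the minimum at the reactant end of the path at ωB97M-V/def2-TZVP//B3LYP-D3(BJ)/def2-SVP in the gas phase. Regarding the height, the blind forecast of 42.0 kcal/mol for the barrier in electronic energy above the minimum at the reactant end of the path at B3LYP-D3(BJ)/def2-SVP in the gas phase lies 19.8 kcal/mol under the calculated value.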